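The bond that has to break in `COC(OC)[C@@H:5]1[CH2:1][CH:9]=[N:2]1>>COC(OC)/[CH:5]=[N:2]/[CH:9]=[CH2:1]` is C1-C5. C1-C9 rises to a double bond, N2-C5 rises to a double bond, and C9-N2 drops to a single bond. No new connection between atoms is needed.

The step drawn here, read from left to right, is a four-electron ring opening of a 1-azetine.

What surrounds the reacting atoms? The reactant holds a four-membered ring. C5 bears the dimethoxymethyl group and one hydrogen, C1 is a methylene, and C9 carries one hydrogen. In the product the ring is gone, and a chain runs from the methylene end C1 through C9 and N2 to C5, with the dimethoxymethyl group still on C5.

How wide does C1-C5 open on the way to the saddle point? The optimised structures have a C1-C5 distance of 1.56 Å at the reactant end of the path and a C1-C5 distance of 2.12 Å at the transition state.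

How far has each of the four bonds moved by then? The charges are IAO charges and the bond orders are of Wiberg's kind, in the IAO basis, at B3LYP-D3(BJ)/def2-SVP. The breaking bond stands at a C1-C5 bond order of 0.57 at the transition state. The other three bonds show a C1-C9 bond order of 1.36, an N2-C5 bond order of 1.34 and a C9-N2 bond order of 1.58. For the breaking bond, C1-C5 has covered 45% of the way to its product bond order.

Where between reactant and product does the saddle point lie, and does anything stand between the two on the path? The transition state is central, and the path has a single stage.

Does charge shift between the two ends of the breaking bond? The calculation places -0.29 e on C1 at the reactant end of the path and -0.35 e on C1 at the transition state. The other end carries -0.01 e on C5 at the reactant end of the path and 0.03 e on C5 at the transition state.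

How high is the barrier, and how much does the answer depend on the method? Energies are given in electronic energy at B3LYP-D3(BJ)/def2-TZVP//B3LYP-D3(BJ)/def2-SVP in the gas phase, unless something else is named, and a barrier is counted from the reactant at its lowest located minimum. Across the methods, the barrier in electronic energy above the reactant at its lowest located minimum in the gas phase, always with the saddle point and the minima on both sides as optimised at B3LYP-D3(BJ)/def2-SVP, comes to 33.8 kcal/mol at B3LYP-D3(BJ)/def2-SVP, 36.0 kcal/mol at M06-2X/6-311+G(d,p), 35.8 kcal/mol at M06-2X/def2-TZVP, 36.9 kcal/mol at ωB97X-D/def2-TZVP and 31.8 kcal/mol at B3LYP-D3(BJ)/def2-TZVP.

Does a surrounding medium change the height? For one such medium, going from the gas phase to the SMD (solvation model based on density) continuum model of acetonitrile at B3LYP-D3(BJ)/def2-SVP, in electronic energy, moves the barrier, counted from the reactant at its lowest located minimum, by 0.7 kcal/mol, which counts as about the same.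

Where does the step end? The open chain lies at a reaction energy in electronic energy between the separate, relaxed molecules of the two sides at B3LYP-D3(BJ)/def2-TZVP//B3LYP-D3(BJ)/def2-SVP in the gas phase that comes to -9.7 kcal/mol.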